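Student: What does this bicyclic lactam do when it comes apart on its own, and how high is the barrier of that step?

Tutor: Start from the groups on the reacting atoms in `C[C:3]12C[CH:5]1[C:1](=O)[NH:2]2>>C[C:3]1=[CH:5]C1.O=[C:1]=[NH:2]`: C3 carries a methyl group, C5 carries one hydrogen, C1 carries the carbonyl oxygen, and N2 carries one hydrogen. The steps of one class all share one pattern of changing bonds between the same elements; in this step a carbon-carbon bond breaks, a carbon-nitrogen bond breaks, a carbon-carbon single bond becomes a double bond and a carbon-nitrogen single bond becomes a double bond; the members are steps that start from one molecule, taken from two public data sets and computed anew. For the class it counts which bonds change and which of them share an atom, nothing else in the molecule; no member has more than 9 non-hydrogen atoms.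

Now the reactant, one molecule with two rings. Its four-membered lactam ring runs from C3 to C5, on to C1, on to N2 and back to C3, with C1 and N2 forming the amide unit. A methylene group bridges C3 and C5, and these two bonded atoms belong to a three-membered ring as well, so the two rings share one edge. C3 bears no hydrogen, and C5 stands directly next to the carbonyl carbon C1.

The step opens the four-membered ring at two places: C5-C1 breaks and C3-N2 breaks, and these two bonds share no atom. One molecule gives two. C3-C5 rises to a double bond, inside the three-membered ring of methylcyclopropene, `CC1=CC1`. N2-C1 rises to a double bond, and C1 now bears two double bonds, one to oxygen and one to N2, in isocyanic acid, `N=C=O`.

Both barriers count from the minimum at the reactant end of the path, at B3LYP-D3(BJ)/def2-SVP, with geometries and harmonic frequencies of that level, as an ideal gas at 298.15 K and 1 atm; in this class one molecule passes through the saddle point. Zero-point energy, thermal enthalpy and entropy all change on the way up; the first two changes, and minus the temperature times the third, make the electronic barrier a free energy of activation. In electronic energy the barrier is 57.8 kcal/mol, in free energy 53.1 kcal/mol: this step's correction comes to -4.7 kcal/mol. By itself the entropy term is -1.8 kcal/mol: on one molecule's way to the saddle point, translation and nearly all rotation stay as they were. In the 77 steps counted for this class the median correction is -3.5 kcal/mol, four in five from -4.7 kcal/mol to -2.2 kcal/mol; this step's correction lies at the lower end of that range. For a further step of the class: its electronic barrier less 3.5 kcal/mol, margin 1.3 kcal/mol: enough in at least four of five counted steps. For this step the median correction gives 54.3 kcal/mol, the computed barrier 53.1 kcal/mol: a gap of 1.2 kcal/mol, inside the margin.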